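`c1coc(/[CH:9]=[CH:2]/[CH2:4][B:8]2OCCO2)c1>>c1coc([C@H:9]([CH:2]=[CH2:4])[B:8]2OCCO2)c1`

`Brc1ccc(/[CH:9]=[CH:2]/[CH2:4][B:8]2OCCO2)cc1>>Brc1ccc([C@H:9]([CH:2]=[CH2:4])[B:8]2OCCO2)cc1`

The two reactions drawn here belong to one class: read from left to right, each is a 1,3-borotropic shift of an allylboron compound.

Common to the 2-furyl member and the 4-bromophenyl member is a chain of three carbon atoms, C4, C2 and C9, with boron attached at the C4 end. In each reactant, C4 is a methylene carbon bonded to B8, C2 carries one hydrogen, and C9 is joined to C2 by a double bond. The boron atom belongs to a five-membered ring that also contains two oxygen atoms and two carbon atoms, and this ring is drawn unchanged on both sides of each arrow. In both reactions the B8-C9 bond forms and the B8-C4 bond breaks. In the same step, C4-C2 rises to a double bond and C2-C9 drops to a single bond.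

The one group that differs stands directly on C9, a reacting atom. In the 2-furyl member it is a five-membered ring of four carbon atoms and one oxygen atom, attached through a ring carbon adjacent to that oxygen. In the 4-bromophenyl member it is a six-membered carbon ring attached through one ring carbon, with bromine on the ring carbon opposite. Each group stays bonded to C9 from reactant to product. In each product, C9 carries boron, the varied group, one hydrogen and a terminal vinyl group made up of C2 and C4; C9 is drawn there as a stereocentre of one configuration.

Two barriers that lie 1.0 kcal/mol or less apart count as too close to call; all barriers here are electronic energies in the gas phase; the zero of both barriers is the reactant at its lowest located minimum; the geometries come from B3LYP-D3(BJ)/def2-SVP for both levels.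

At B3LYP/def2-SVP, the 2-furyl member has a barrier of 45.5 kcal/mol and the 4-bromophenyl member one of 44.5 kcal/mol: 1.0 kcal/mol apart, and so too close to call.

At B3LYP-D3(BJ)/def2-SVP the barrier is 43.6 kcal/mol for the 2-furyl member and 42.0 kcal/mol for the 4-bromophenyl member; the gap is 1.6 kcal/mol, and the lower barrier is the 4-bromophenyl member's.

The 2-furyl member's barrier moves by -1.9 kcal/mol from B3LYP/def2-SVP to B3LYP-D3(BJ)/def2-SVP, the 4-bromophenyl member's by -2.5 kcal/mol; with its sign, as the 4-bromophenyl member's barrier less the 2-furyl member's, the gap reads -1.0 kcal/mol and then -1.6 kcal/mol: a move of 0.6 kcal/mol.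

With 90 pairs of 91 reactions of this class counted, barriers move by 2.5 kcal/mol in the median, gaps by 0.8 kcal/mol, each taken without its sign; in eight of ten pairs the gap moves by 1.1 kcal/mol at most; where the gap is called at B3LYP/def2-SVP, in 57 pairs, the order holds at B3LYP-D3(BJ)/def2-SVP in 52, turns in none and is too close to call in 5; this pair is one of those counted.

When a further pair of the class is taken up, take the gap at B3LYP/def2-SVP as the estimate of the gap at B3LYP-D3(BJ)/def2-SVP, usually to within 1.1 kcal/mol; the barriers themselves move at least twice as far: 2.5 kcal/mol in the median against 0.8 kcal/mol; what is counted is how the change of level carries through a pair, not the error of either level.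

This pair's own move of the gap, 0.6 kcal/mol, lies within the 1.1 kcal/mol of eight in ten; at B3LYP/def2-SVP the two are too close to call; at B3LYP-D3(BJ)/def2-SVP the 4-bromophenyl member has the lower barrier.

How often such an estimate holds was counted on some computed cases of the class; for further cases it may hold less often.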